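`O=C(Nc1ccc(Cl)cc1)[NH:1][CH:5]1[CH2:4][CH2:2][N:7]([CH2:6][C@H](O)[C@H]2COc3ccccc3O2)[CH2:3][CH2:8]1`

The chlorophenyl urea on N1 and the benzodioxane at the end of the chain on N7 stay the same on both sides of this step, and the hydroxyl on that chain stays in its place as well. Here is the molecule.

`O=C(Nc1ccc(Cl)cc1)[NH:1][CH:5]1[CH2:4][CH2:2][N:7]([CH2:6][C@H](O)[C@H]2COc3ccccc3O2)[CH2:3][CH2:8]1`

You can follow the ring round the drawing: N7 is bonded to C2 and C3, C2 to C4, C3 to C8, and both C4 and C8 to C5. The moving part is the run C8-C3-N7-C2-C4-C5, and the bond C5-C8 completes the ring. No bond forms or breaks: this is a piperidine ring moving out of its chair. Where do the two ring substituents stand? In the chair, C6 on N7 is axial and N1 on C5 is axial. The ring sets out as a chair and ends as a twist-boat. The source of both geometries and energies is a neural network potential named OrbMol v2.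

The forecaster began from the ring atoms N7 and C5, which sit opposite each other, and reasoned that the two axial groups pointed to opposite faces and could not touch, leaving each to suffer only its own crowding from axial hydrogens across the ring. That made the start an already strained chair rather than the best one, with the group on C5 paying a moderate penalty and C6 on N7, the forecaster mistakenly thought, a smaller one, the nitrogen carrying a lone pair in place of a hydrogen and supposedly having slightly longer bonds; in fact C-N bonds are shorter than C-C bonds, which makes the crowding of an axial group on nitrogen worse. Taking a plain cyclohexane as the yardstick, the forecaster then trimmed its barrier, first for the easy inversion and flattening at nitrogen and again for the axial crowding already partly released at the saddle point. In the twist-boat both substituents were pictured moving to roughly sideways positions, which was thought to win back part of the cost of the end form. The side chain's hydroxyl was taken to keep its hydrogen bond to the N7 lone pair or the ring oxygen throughout, and to matter little. The urea hydrogen on N1 was allowed a slight stabilising lean across the ring toward N7 in the twisted form, while the chlorophenyl and benzodioxane parts were left to ride along as spectators.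

Now turn to the calculation. The potential was trained to match ωB97M-V/def2-TZVPD. What happens to the ring's shape on the climb? The ring's puckering amplitude reads 0.54 Å at the top, against 0.54 Å in the chair and 0.76 Å in the twist-boat. The total of the bond angles around N7 reads 336° at the top, against about 340° in the chair and about 345° in the twist-boat. How high is the top? Numbers mean gas-phase electronic energy, counted from the starting form, save where noted. The ring faces a barrier of 10.1 kcal/mol in electronic energy. The path started from a single initial conformer. With thermal terms added, you read 10.6 kcal/mol as the free energy of activation at 298 K (Grimme's treatment of low modes). The guess for the barrier in electronic energy, 8.5 kcal/mol, turned out 1.6 kcal/mol too low. And where does the step end? The step ends 4.9 kcal/mol above its start in electronic energy. You can also read off a return barrier of 5.2 kcal/mol in electronic energy. The free energy of the step at 298 K comes to 4.0 kcal/mol. The guess for the end minus the start in electronic energy, 3.5 kcal/mol, lay 1.4 kcal/mol too low. Whether this chair is the lower of the two was not computed. Other ways out of this chair, and the other chair, were not computed.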